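In `CC(=O)[C:2](=[O:7])[CH2:5][SiH:1](C)C>>CC(=O)[C:2]([O:7][SiH:1](C)C)=[CH2:5]`, the bond to be made is Si1-O7 and the bond to be broken is Si1-C5. The step drawn here, read from left to right, is a 1,3-shift of a silyl group from carbon to oxygen. The reactant is a diketone with its two carbonyl carbons directly bonded: one belongs to an acetyl group, and the other is C2, double-bonded to O7. C2 also carries C5, a methylene carbon, and C5 carries Si1, which bears two methyl groups and one hydrogen. The product is a silyl enol ether in which C2 has three partners: O7, C5 and the acetyl carbon. C5-C2 rises to a double bond, and C5 becomes a methylene end with no silicon on it. C2-O7 drops to a single bond, and O7 links C2 to Si1. The four partners of Si1 in the product are O7, two methyl groups and one hydrogen. The energies are electronic, in the gas phase; each reaction energy is taken between the reactant and the product, each at its lowest located minimum; only the level of the energy changes: the geometries are those of B3LYP-D3(BJ)/def2-SVP. This step's reaction energy reads -11.8 kcal/mol at B3LYP-D3(BJ)/def2-SVP and -12.7 kcal/mol at ωB97M-V/def2-TZVP: a shift of -0.9 kcal/mol. In this class, with 203 steps counted, the shift has a median of -1.8 kcal/mol, eight of ten from -2.6 kcal/mol to -0.4 kcal/mol; this step, one of those counted, lies inside that span. For a further step in this class, the class's rule gives its reaction energy at ωB97M-V/def2-TZVP as the one at B3LYP-D3(BJ)/def2-SVP less 1.8 kcal/mol; the margin is 1.4 kcal/mol, that span's farthest reach from its median; it is the shift's spread that the margin measures: how near either level comes to the true value is another matter. On this step: -11.8 kcal/mol less 1.8 kcal/mol gives -13.6 kcal/mol; at ωB97M-V/def2-TZVP the calculation gives -12.7 kcal/mol; the difference, 0.9 kcal/mol, is inside the margin.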